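`C[CH:2]=[O:8].C[CH2:3][N:6](N)N`

A methyl group and a hydrogen sit on the carbonyl carbon C2 of acetaldehyde, and a double bond joins C2 to the oxygen O8. In the partner, the methylene carbon C3 of an ethyl group is bonded to N6, and N6 also bears two amino groups, so three nitrogens stand in a chain with N6 at its centre. The step as drawn is `C[CH:2]=[O:8].C[CH2:3][N:6](N)N>>C[C@H:2]([O:8][CH2:3]C)[N:6](N)N`. The steps of its class are taken from two public data sets and computed anew: those in which the same pattern of bonds between the same elements forms, breaks and changes in order.

The reacting atoms are C2, O8, C3 and N6. N6-C2 forms, joining the central nitrogen of the partner to the carbonyl carbon. C3-O8 forms, joining the methylene carbon to the carbonyl oxygen. C3-N6 breaks, so the ethyl group leaves N6 and ends on O8. C2-O8 drops to a single bond. All four changes belong to one step, and no intermediate stands between the reactants and the product. At the saddle point the reacting atoms form a ring of four atoms, in the sequence C2, O8, C3, N6. N6 carries no hydrogen in the partner, and every hydrogen stays on the atom that bears it as drawn. The methyl group of C3 takes no part in the bond changes, and neither do the two amino groups on N6. In the product, C2 bears its methyl group, its hydrogen, O8 and N6, and it is a stereocentre drawn with one configuration; O8 bears C2 and the ethyl group; N6 bears C2 and the two amino groups.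

Barriers from the separated molecules, in electronic energy, in the gas phase, on geometries optimised at B3LYP-D3(BJ)/def2-SVP. At M06-2X/def2-TZVP this step's barrier is 63.1 kcal/mol, at ωB97M-V/def2-TZVP 61.8 kcal/mol: a move by -1.3 kcal/mol. Of its class 121 steps are computed alike: for them that move has a median of -1.0 kcal/mol, and eight of ten lie between -2.4 kcal/mol and -0.1 kcal/mol: this step lies inside that span. What to allow for on a next step of this class computed alike: 1.4 kcal/mol around the barrier at M06-2X/def2-TZVP with the class's median added, as in eight of ten or more of these steps. This step's own sum, 62.1 kcal/mol, misses its barrier at ωB97M-V/def2-TZVP by 0.3 kcal/mol: within the allowance; with nothing added the two barriers lie 1.3 kcal/mol apart; this step is itself among the 121 steps counted.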